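Start with the rings: a benzene ring carrying a methoxy group at its far end is joined by a single bond to the pyridine half of a fused triazolopyridine, and a cyclopropane ring sits out on the amide arm.

`COc1ccc(-c2cccc3n[c:4]([NH:5][C:2]([C:3]4([CH3:1])CC4)=[O:6])nn23)cc1`

The triazole half holds the amide through C4, the ring carbon between two ring nitrogens, and N5 links C4 to the carbonyl carbon C2. What happens here is a rotation around the bond from carbon to nitrogen in an N-aryl amide. The axis is C2-N5. On its carbon end sit O6 and C3, the cyclopropane carbon that also bears the methyl carbon C1; on its nitrogen end sit H5 and C4. The origin of both geometries and energies is OrbMol v2, a neural network potential.

The drawing leaves several things open. Which atom faces O6 at each end of the motion? How far do the torsions travel? Does the axis bond stretch on the way? Does N5 keep its shape or fold? Do the neighbouring bonds join in? What does the trip cost?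

Take the swap first. H5 and C4 trade places: H5 is on the side of O6 before the turn, C4 after the turn. The torsion angle O6-C2-N5-H5 moves from about 0° before the turn to 76° at the transition state and to about 170° after the turn. The torsion O6-C2-N5-C4 moves from about 160° through -55° at the saddle point to about 0°. At the saddle point H5 and C4 straddle the carbonyl plane and lean toward O6.

Now the bond lengths and the nitrogen. C2-N5 is 1.39 Å before the turn, 1.45 Å in the transition structure and 1.38 Å after the turn. The total of the bond angles around N5 moves from 358° through about 340° at the saddle to 359°. Only one of the two paths over the top was calculated.

On to the carbonyl carbon's other bonds. C2-O6 is 1.21 Å before the turn, 1.20 Å at the transition state and 1.21 Å after the turn. C2-C3 passes from 1.50 Å before the turn to 1.48 Å in the transition state and to 1.50 Å after the turn. OrbMol v2 aims to copy ωB97M-V in def2-TZVPD.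

Then the company the axis keeps. C4-N5 turns as well on the way. The group joined through C2-C3 turns as well. The torsion angle N5-C2-C3-C1 goes from about -60° before the turn to 176° at the transition state and to about 180° after the turn.

Last, the energies. Gas-phase electronic energy is meant, counted from the starting form. The whole motion takes a climb of 8.9 kcal/mol to the saddle point. The path started from one starting conformer. The end lies 1.4 kcal/mol above the start. From that end form the molecule faces a return barrier of 7.5 kcal/mol.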